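At the reactant end of the path stand two separate molecules, and no bond between them exists yet. In the drawn structure of `COC(=O)[N+:9](=[O:2])[O-:3]`, the nitrogen N9 carries the ester group and two oxygens. O2 is joined to N9 by a double bond, and O3 by a single bond. N9 bears a formal positive charge and O3 a formal negative one. The other molecule, `[CH2:6]=[CH:4]C`, is an alkene: C6 is its methylene end, C4 carries the methyl group, and a double bond joins the two.

What has to happen can be read from the other end, `COC(=O)[N:9]1[O:2][CH2:6][C@@H:4](C)[O:3]1`. There O2 is joined to C6 and O3 to C4, so a ring of five atoms closes through N9, O2, C6, C4 and O3, and the formal charges are gone. Two bonds form, O2-C6 and O3-C4. O2-N9 drops to a single bond, and C6-C4 drops to a single bond. The transition state in this calculation is endo, and in it the reacting atoms form a ring of five atoms.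

Three questions stay open. Where on the path does the transition state lie? How many stages does the path have? And do O2-C6 and O3-C4 change together or one after the other?

Some conventions are needed for the numbers. Energies are given in electronic energy at B3LYP-D3(BJ)/def2-SVP in the gas phase, unless something else is named, and a barrier is counted from the complex of the two partners. Also, by bond order is meant the Wiberg bond order in the IAO basis, by charge the IAO charge.

The thing to watch is the pair of gaps, O2 to C6 and O3 to C4. In the calculation, at 26% of the stretch of the path in which the bonds change the electronic energy at B3LYP-D3(BJ)/def2-SVP in the gas phase is 16.1 kcal/mol above the complex of the two partners, with O2-C6 at 2.25 Å (bond order 0.15), O3-C4 at 2.30 Å (0.14).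

Now the summit of the path. Where does it stand? The transition state lies at 55% of the stretch of the path in which the bonds change, and judged by how far the bond changes have come, the transition state is central.

How many stages are there on the way from one end to the other? In the calculation, the path has a single stage.

How high is the summit? The computed path has a barrier in electronic energy above the complex of the two partners at B3LYP-D3(BJ)/def2-SVP in the gas phase that comes to 23.7 kcal/mol, and beside it stands a barrier in electronic energy above the complex of the two partners at ωB97M-V/def2-TZVP//B3LYP-D3(BJ)/def2-SVP in the gas phase that comes to 28.2 kcal/mol.

That leaves the two new bonds, taken against each other. At the summit, O2-C6 and O3-C4 are about equally far along at the transition state. Over the stretch as a whole, O2-C6 reaches half of its change at 56% of the stretch of the path in which the bonds change, and O3-C4 reaches half of its change at 58% of that stretch.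

Beyond the summit the ring is closing, and the same pair of gaps is the thing to look at on the way to the product end. On the computed path, at 75% of the stretch of the path in which the bonds change the electronic energy at B3LYP-D3(BJ)/def2-SVP in the gas phase is 17.0 kcal/mol above the complex of the two partners, with O2-C6 at 1.74 Å (bond order 0.73), O3-C4 at 1.82 Å (0.67).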